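Start with the drawing, and with what stands on each atom: `C[C:7](=[O:5])[N-:8][N+:9]#[C:6]c1ccc(OC(F)(F)F)cc1>>C[c:7]1[o:5][c:6](-c2ccc(OC(F)(F)F)cc2)[n:9][n:8]1`. C7 carries a methyl group and the doubly bonded O5, and it is joined to the negatively charged N8. N8 is joined to the positively charged N9, and N9 is triply bonded to C6, which carries a benzene ring with a trifluoromethoxy group para to C6.

The step drawn here, read from left to right, is a ring closure of an N-acyl nitrile imine to a 1,3,4-oxadiazole.

What has to change? As drawn, one new bond appears: C6-O5 forms, and it closes a ring of O5, C7, N8, N9 and C6. No bond breaks as drawn. Three other bonds need watching as well: C6-N9 is drawn triple on the left, C7-O5 double and N8-C7 single, and all three stand in the ring on the right.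

By bond order is meant the Wiberg bond order in the IAO basis, by charge the IAO charge, at B3LYP-D3(BJ)/def2-SVP.

Now the open questions. How close have O5 and C6 come at the transition state? How far has the new bond got there? What has happened meanwhile to the three ring bonds? Does charge move on the two atoms that join? And how high is the climb? Each of these needs a number.

The distance comes first. The optimised transition state has C6-O5 at 2.33 Å at the transition state, against C6-O5 at 1.36 Å at the product end of the path. A distance is one measure of progress; what does the bond order say? The calculation has a C6-O5 bond order of 0.21 at the transition state, and C6-O5 stands at 16% of its change in bond order. What of the three ring bonds at this same point? The same structure shows an N8-C7 bond order of 1.22, a C6-N9 bond order of 2.22 and a C7-O5 bond order of 1.63. Where, then, does this point lie between the two ends? This is an early transition state.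

Next, the two joining atoms, taken one at a time along the path. The calculation places C6 with a charge of 0.09 e at the reactant end of the path and O5 with a charge of -0.47 e. Then come C6 with a charge of 0.18 e at the transition state and O5 with a charge of -0.47 e.

What remains is the energy, and a convention has to stand ahead of it: barriers are counted from the reactant at its lowest located minimum; unless something else is named they are given in electronic energy, in the gas phase, at ωB97X-D/def2-TZVP//B3LYP-D3(BJ)/def2-SVP. How high is the climb? This path has a barrier in electronic energy above the reactant at its lowest located minimum at ωB97X-D/def2-TZVP//B3LYP-D3(BJ)/def2-SVP in the gas phase that comes to 6.2 kcal/mol. And where does the step end? It closes with a reaction energy of -39.0 kcal/mol in electronic energy between the separate, relaxed molecules of the two sides at ωB97X-D/def2-TZVP//B3LYP-D3(BJ)/def2-SVP in the gas phase.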